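A: The forecaster saw the structures, `n1c(C[N:1](C)C)c(nc2cc(c(cc21)C)C)-c1ccccc1.C[CH2:5][Br:3]>>c1cc(ccc1)-c1nc2cc(C)c(cc2nc1C[N+:1](C)([CH2:5]C)C)C.[Br-:3]`, and the bonds that change. It saw the level and the medium too, and no number of the calculation.

B: What do those structures offer?

A: On the left stand two neutral partners. N1 carries two methyl groups and a methylene that joins it to a fused ring system with a phenyl group on it. C5 is the methylene carbon of bromoethane and carries Br3. N1-C5 forms and C5-Br3 breaks. On the right stand a cation with four carbons on N1 and a bromide ion. What happens here is a halide displacement at carbon by a tertiary amine.

B: What did the forecaster make of that?

A: The forecaster reasoned that charges created from neutral partners would be paid for by their mutual attraction alone. It expected a late transition state with C5-Br3 well stretched and N1-C5 substantially formed.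

B: And the ring system on the amine?

A: The forecaster judged that the ring's pull on N1 and its spreading of positive charge would roughly cancel. The forecaster reasoned that the methyl group on C5 and the tertiary N1 would raise the barrier. Bromide should keep it down as a good leaving group.

B: And the two distances?

A: The forecaster reasoned that the late character meant a long stretch of C5-Br3 and that N1-C5 would stay short of a finished bond.

B: What stands against all that?

A: OrbMol v2 (a neural network potential) provided both energies and geometries. Throughout, numbers mean gas-phase electronic energy, measured from the complex of the two partners, where nothing else is named.

B: How high is the step?

A: The calculation gives a barrier of 29.0 kcal/mol; the blind forecast of 24.0 kcal/mol for the barrier came out 5.0 kcal/mol too low. The path was traced from a single initial conformer.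

B: What do the two bonds look like at the transition state?

A: For this, Wiberg bond orders and charges are those of GFN2-xTB. The optimised structure carries an N1-C5 bond order of 0.37 in the transition state and a C5-Br3 bond order of 0.50.

B: And the distances, taking the bond to bromine?

A: The carbon-bromine bond shows C5-Br3 at 1.96 Å at the path's reactant end and a C5-Br3 distance of 2.55 Å in the transition structure. On the bromine side, the forecast of 2.55 Å for C5-Br3 proved right to the printed digit.

B: Then the bond to nitrogen?

A: The computed structures give N1-C5 at 1.52 Å at the path's end and an N1-C5 distance of 1.97 Å in the transition state. The guess of 2.08 Å for N1-C5 ended up 0.11 Å too long. The potential imitates ωB97M-V/def2-TZVPD.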